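Look at the reactant `CC/[CH:5]=[CH:3]/[CH2:6][O:9][C:4](N(C)C)=[CH2:8]` and ask what sits on the reacting atoms. C4 carries a dimethylamino group, the oxygen O9 and the unsubstituted methylene end C8. O9 is tied to the methylene carbon C6, C6 to C3, and C3 is doubly bonded to C5, which bears an ethyl group. Which bonds must change to reach `CC[C@@H:5]([CH2:8][C:4](N(C)C)=[O:9])[CH:3]=[CH2:6]`? C8-C5 forms and O9-C6 breaks. C4-O9 rises to a double bond and so does C6-C3. C8-C4 drops to a single bond, and C3-C5 drops to a single bond too. At the transition state the reacting atoms form a ring of six atoms, a chair.

What would you expect before any number? The forecaster reasoned that the dimethylamino group on C4 would make C8 nucleophilic and would stabilise positive character on C4 as the bond to oxygen stretches. It thought that this should bring the climb below that of a plain allyl vinyl ether. The forecaster judged that the bare methylene end should cost nothing extra, while the ethyl group on C5 would hold things back slightly. For the reaction energy, the forecaster argued that the new amide carbonyl should outweigh the swap of an internal alkene for a terminal one, so that the step should run strongly exothermic.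

Now we need a convention: energies are given in electronic energy at ωB97M-V/def2-TZVP//B3LYP-D3(BJ)/def2-SVP in the gas phase, unless something else is named, and a barrier is counted from the reactant at its lowest located minimum. For the saddle point you then have a 25.4 kcal/mol barrier in electronic energy above the reactant at its lowest located minimum at ωB97M-V/def2-TZVP//B3LYP-D3(BJ)/def2-SVP in the gas phase. On the height of the climb, the blind forecast of 24.0 kcal/mol for the barrier in electronic energy above the reactant at its lowest located minimum at ωB97M-V/def2-TZVP//B3LYP-D3(BJ)/def2-SVP in the gas phase came out 1.4 kcal/mol too low, which counts as a hit. The product side comes out with a reaction energy of -31.4 kcal/mol in electronic energy between the separate, relaxed molecules of the two sides at ωB97M-V/def2-TZVP//B3LYP-D3(BJ)/def2-SVP in the gas phase. The blind forecast of -21.0 kcal/mol for the reaction energy in electronic energy between the separate, relaxed molecules of the two sides at ωB97M-V/def2-TZVP//B3LYP-D3(BJ)/def2-SVP in the gas phase came out 10.4 kcal/mol too high.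

Is that the only number you may call the barrier? Walk through the kinds of energy. Zero-point energy is the vibrational energy that a molecule keeps even in its lowest vibrational state. Once it is included, going from electronic energy to electronic energy with zero-point energy at B3LYP-D3(BJ)/def2-SVP in the gas phase lowers the barrier, counted from the reactant at its lowest located minimum, by 1.1 kcal/mol. One kind further, going from electronic energy to enthalpy at B3LYP-D3(BJ)/def2-SVP in the gas phase lowers the barrier, counted from the reactant at its lowest located minimum, by 1.6 kcal/mol. Then comes the harmonic free energy: going from electronic energy to free energy (harmonic, 1 atm) at B3LYP-D3(BJ)/def2-SVP in the gas phase moves the barrier, counted from the reactant at its lowest located minimum, by 0.4 kcal/mol, which counts as about the same. With the other treatment of the low modes and the other standard state, the calculation arrives at a 25.1 kcal/mol barrier in free energy (low modes after Grimme, 1 M) above the reactant at its lowest located minimum at ωB97M-V/def2-TZVP//B3LYP-D3(BJ)/def2-SVP in the gas phase.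

What do other levels say on the same geometries? Side by side, the barrier in electronic energy above the reactant at its lowest located minimum in the gas phase, always with the saddle point and the minima on both sides as optimised at B3LYP-D3(BJ)/def2-SVP, comes to 20.1 kcal/mol at B3LYP-D3(BJ)/def2-SVP, 19.5 kcal/mol at B3LYP-D3(BJ)/def2-TZVP, 24.9 kcal/mol at M06-2X/6-31G(d) and 25.4 kcal/mol at ωB97M-V/def2-TZVP. Against the geometry's own level, in electronic energy in the gas phase, the change from B3LYP-D3(BJ)/def2-SVP to M06-2X/6-31G(d)//B3LYP-D3(BJ)/def2-SVP raises the barrier, counted from the reactant at its lowest located minimum, by 4.9 kcal/mol. And a solvent model? For acetonitrile, going from the gas phase to the SMD (solvation model based on density) continuum model of acetonitrile at B3LYP-D3(BJ)/def2-SVP, in electronic energy, moves the barrier, counted from the reactant at its lowest located minimum, by 0.0 kcal/mol, which counts as about the same.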